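`Fc1cccc([S@@:9]([CH2:3][CH:2]=[CH2:7])=[O:4])c1`

C7-O4 forms and C3-S9 breaks in the reaction as drawn: `Fc1cccc([S@@:9]([CH2:3][CH:2]=[CH2:7])=[O:4])c1>>Fc1cccc([S:9][O:4][CH2:7][CH:2]=[CH2:3])c1`. As drawn, from left to right, this step is a [2,3]-sigmatropic rearrangement of an allylic sulfoxide or selenoxide (the Mislow-Evans type).

The reactant, `[CH2:7]=[CH:2][CH2:3][S@@:9](=[O:4])c1cccc(F)c1`, is an allyl aryl sulfoxide. Its sulfur, S9, carries three substituents: the oxygen O4, joined by a drawn double bond; the methylene carbon C3 of the allyl chain; and an aromatic ring. That ring is a six-membered benzene ring with one fluorine meta to S9, and neither the ring nor the fluorine appears among the bonds that change. As drawn, S9 is a stereocentre with its configuration specified. The allyl chain runs from C3, which bears two hydrogens, to C2, which bears one, and on to C7, a terminal methylene. C2 and C7 share the carbon-carbon double bond of the reactant.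

C7 is the chain end opposite C3, and it is the carbon that O4 has to reach. Three further bonds change in the same step: S9-O4 drops to a single bond, C7-C2 drops to a single bond, and C2-C3 rises to a double bond. At the saddle point the reacting atoms form a ring of five atoms: S9, O4, C7, C2 and C3.

The product, `[CH2:3]=[CH:2][CH2:7][O:4][S:9]c1cccc(F)c1`, is a sulfenate ester. Its new linkage runs from the aromatic ring through S9 and O4 to C7, S9 has no specified configuration as drawn, and the terminal methylene of the allyl chain is now C3.

Geometries from B3LYP-D3(BJ)/def2-SVP; on them electronic energies in the gas phase, barriers from the reactant at its lowest located minimum. This step's barrier reads 11.3 kcal/mol at B3LYP-D3(BJ)/def2-SVP and 23.5 kcal/mol at ωB97M-V/def2-TZVP, a move by +12.2 kcal/mol. For that change the class's median is +12.1 kcal/mol over 99 steps computed alike; eight of ten lie between +7.3 kcal/mol and +13.6 kcal/mol; this step lies inside that span. The barrier at B3LYP-D3(BJ)/def2-SVP with the class's median added came within 4.8 kcal/mol of the barrier at ωB97M-V/def2-TZVP in eight of ten or more of these steps: allow for as much on a next step of the class. This step's own sum, 23.4 kcal/mol, misses its barrier at ωB97M-V/def2-TZVP by 0.1 kcal/mol: within the allowance; without the median added the miss is 12.2 kcal/mol; this step is one of the 99 steps counted.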